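Both sides of this step carry the same tail: a five-membered ring of sulfur, two nitrogens and two carbons, with a nitrothiophene on one ring carbon and an acetylated nitrogen on the other. The ring carbon bearing the thiophene has the same configuration on both sides, and the phosphine and both carbon monoxide ligands stay on cobalt.

Here is the step, starting from a cobalt hydride that holds an allyl acetamide by its alkene: `[CoH:4]<-1(<-[CH2:5]=[CH:1]1CN(C1=NN[C@H](c2sc([N+]([O-])=O)cc2)S1)C(=O)C)(<-[C-:6]#[O+])(<-[C-]#[O+])<-[P:2](c1ccccc1)(c1ccccc1)c1ccccc1>>[Co:4](<-[C-:6]#[O+])([CH2:5][CH2:1]CN(C1S[C@H](NN=1)c1sc([N+](=O)[O-])cc1)C(=O)C)(<-[P:2](c1ccccc1)(c1ccccc1)c1ccccc1)<-[C-]#[O+]`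

The drawing shows an insertion of an alkene into a cobalt-hydrogen bond that gives the linear alkyl. In the starting complex Co4 carries triphenylphosphine and two carbon monoxide ligands, and beside them sit H4 and the alkene of C1 and C5. C1 is the alkene carbon bonded to the methylene on the amide nitrogen, and C5 is the terminal one. In the end drawing the chain runs from Co4 through C5 and C1 to that nitrogen, with a single bond at C1-C5. C1-H4 forms, and Co4-H4 and Co4-C1 pass into an agostic contact. Behind the structures and energies stands a neural network potential, OrbMol v2; OrbMol v2 aims to copy ωB97M-V/def2-TZVPD, and a small network taught at this level on similar steps corrected energies and geometries alike.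

The drawing leaves a few things open. How does the alkene lie at the start? The alkene starts lined up with the bond from Co4 to H4. Does the phosphine keep its place on the metal? At the start P2 stands opposite H4 on Co4, and at the end it still stands opposite H4. Is the alkyl held through C5 alone at the end? At the end H4 and C1 are held by Co4 in an agostic contact that is not drawn. Which spin state was taken? The complex was computed as a singlet throughout. How many ligand arrangements went in? One arrangement of the ligands was computed.

Now the lengths, starting with the travelling hydrogen. C1-H4 is 1.63 Å at the transition state and 1.19 Å in the second minimum. Co4-H4 is 1.47 Å in the first minimum, 1.50 Å at the saddle and 1.67 Å in the second minimum. Then comes the metal's hold on the arm. Co4-C1 measures 2.13 Å at the saddle point, against 2.23 Å in the first minimum and 2.16 Å in the second minimum. Co4-C5 is 2.07 Å at the saddle point and 1.96 Å in the second minimum, and C1-C5 is 1.36 Å in the first minimum, 1.40 Å at the saddle point and 1.49 Å in the second minimum. The other ligands get their own line. In the first minimum Co4-P2 is 2.21 Å, at the saddle point 2.18 Å, in the second minimum 2.14 Å, and Co4-C6 comes to 1.79 Å at the saddle, against 1.76 Å in the first minimum and 1.82 Å in the second minimum.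

On to the energies. The zero is the starting minimum, with gas-phase electronic energy. The path crosses a saddle point 2.1 kcal/mol above the start. The path began from a single initial conformer. Counted from the start, the final form is 3.6 kcal/mol lower, and the path also carries a return barrier of 5.7 kcal/mol. In one direction, forward or back, the barrier lies near the method's error. Electronic energies hold no zero-point energy, and a hydrogen moves in this step. My notes on this system stop here. Just this step of the cycle was computed. No other reactive group of the molecule was tested. The drawing fixed which carbon ends on cobalt, and the calculation did not choose it.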